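`N#CC[C:7](CC#N)=[C:1]=O.C[C:2]#[CH:8]`

Start with what sits on the reacting carbons. C7, the outer carbon of the ketene, carries two methylene arms, each capped by a cyano group. C1, its neighbour, carries the oxygen. On the alkyne, C2 bears a methyl group and C8 a single hydrogen. The reaction as drawn is `N#CC[C:7](CC#N)=[C:1]=O.C[C:2]#[CH:8]>>C[C:2]1=[CH:8][C:7](CC#N)(CC#N)[C:1]1=O`. The step drawn here, read from left to right, is a [2+2] cycloaddition of a ketene with an alkyne to a cyclobutenone. C7-C8 and C1-C2 are the two new bonds. The product holds a four-membered ring.

Anyone planning this reaction asks how high the barrier is, and then meets a second question. One saddle point can be quoted as several numbers, all correct. Which kind of energy is meant, and from what starting point is it counted?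

To pin down the convention, barriers are counted from the separated molecules; unless something else is named they are given in electronic energy, in the gas phase, at ωB97M-V/def2-TZVP//B3LYP-D3(BJ)/def2-SVP. On that footing the calculation gives a 24.8 kcal/mol barrier in electronic energy above the separated molecules at ωB97M-V/def2-TZVP//B3LYP-D3(BJ)/def2-SVP in the gas phase. Next comes a 25.5 kcal/mol barrier in electronic energy with zero-point energy above the separated molecules at ωB97M-V/def2-TZVP//B3LYP-D3(BJ)/def2-SVP in the gas phase. The step then shows a 24.7 kcal/mol barrier in enthalpy above the separated molecules at ωB97M-V/def2-TZVP//B3LYP-D3(BJ)/def2-SVP in the gas phase.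

The quantity that enters a rate constant is the gap between the reactants and the saddle point at a given temperature, with all thermal terms included. The step faces a 37.0 kcal/mol barrier in free energy (harmonic, 1 atm) above the separated molecules at ωB97M-V/def2-TZVP//B3LYP-D3(BJ)/def2-SVP in the gas phase. A different handling of the low modes gives a 37.3 kcal/mol barrier in free energy (low modes after Grimme, 1 atm) above the separated molecules at ωB97M-V/def2-TZVP//B3LYP-D3(BJ)/def2-SVP in the gas phase. Changing the standard state gives a 35.1 kcal/mol barrier in free energy (harmonic, 1 M) above the separated molecules at ωB97M-V/def2-TZVP//B3LYP-D3(BJ)/def2-SVP in the gas phase and a 35.4 kcal/mol barrier in free energy (low modes after Grimme, 1 M) above the separated molecules at ωB97M-V/def2-TZVP//B3LYP-D3(BJ)/def2-SVP in the gas phase.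

All of these start from the separated molecules. The two partners also form a complex, and that gives a second zero. From there the calculation arrives at a 29.9 kcal/mol barrier in electronic energy above the complex of the two partners at ωB97M-V/def2-TZVP//B3LYP-D3(BJ)/def2-SVP in the gas phase. The free-energy count from the same zero comes to a 32.0 kcal/mol barrier in free energy (low modes after Grimme, 1 atm) above the complex of the two partners at ωB97M-V/def2-TZVP//B3LYP-D3(BJ)/def2-SVP in the gas phase. How far apart do the two zeros lie? Counted from the complex of the two partners the barrier in electronic energy at B3LYP-D3(BJ)/def2-SVP in the gas phase is 6.5 kcal/mol higher than counted from the separated molecules. Keep basis-set superposition in mind: with a double-zeta basis, partners that sit close use each other's basis functions, so the complex and the saddle point both come out a few kcal/mol too low relative to the separated molecules.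

Where does the step lead? The step has a reaction energy of -40.2 kcal/mol in electronic energy between the minima at the two ends of the path at ωB97M-V/def2-TZVP//B3LYP-D3(BJ)/def2-SVP in the gas phase. The step shows a reaction energy of -40.8 kcal/mol in electronic energy between the minima at the two ends of the path at B3LYP-D3(BJ)/def2-SVP in the gas phase.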